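`C[c:10]1[n:2][n:8][cH:7][n:3][n:11]1.[CH:5]#[CH:6]>>C[C@@:10]12[N:2]=[N:8][C@@H:7]([N:3]=[N:11]1)[CH:6]=[CH:5]2`

`C[c:10]1[n:2][n:8][cH:7][n:3][n:11]1.C[C:5]#[CH:6]>>C[C@@:10]12[N:2]=[N:8][C@@H:7]([N:3]=[N:11]1)[CH:6]=[C:5]2C`

Read from left to right, both reactions drawn here are of one class: each is a Diels-Alder reaction of an azine with an alkyne.

The azine is the same in the hydrogen member and the methyl member: a six-membered ring of four nitrogens and two carbons, with a methyl group on one of the carbons. That methyl group sits on C10, which is bonded to N2 and N11. The other ring carbon, C7, carries a hydrogen and is bonded to N8 and N3. The partner in each case is an alkyne, with C5 and C6 joined by the triple bond. Two bonds form, C10-C5 and C7-C6, and they tie the alkyne across the ring from carbon to carbon. No bond is drawn as breaking. C10-N2, C10-N11, N3-C7 and N8-C7 each drop to a single bond. N2-N8 and N11-N3 each rise to a double bond. C5-C6 drops to a double bond. The one group that is changed sits on C5: a hydrogen in the hydrogen member, a methyl group in the methyl member. C5 is an atom that gains a bond, and C6 carries a hydrogen in both. Each product is a bicycle with C10 and C7 as bridgeheads, joined by three bridges of two atoms each, two of nitrogen and one of carbon.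

No lower barrier is named where the two lie within 1.0 kcal/mol; both levels use one set of geometries, optimised at B3LYP-D3(BJ)/def2-SVP; both members' barriers are counted from the separated molecules; the barriers are given in electronic energy, in the gas phase.

The hydrogen member comes to a barrier of 17.4 kcal/mol at M06-2X/def2-TZVP, the methyl member to one of 19.3 kcal/mol, a gap of 1.9 kcal/mol with the hydrogen member as the lower.

The hydrogen member's barrier stands at 17.9 kcal/mol and the methyl member's at 19.6 kcal/mol at ωB97M-V/def2-TZVP: the hydrogen member has the lower barrier, by 1.7 kcal/mol.

Set against M06-2X/def2-TZVP, ωB97M-V/def2-TZVP moves the hydrogen member's barrier by +0.5 kcal/mol and the methyl member's by +0.3 kcal/mol; the gap between the two, counted as the methyl member's barrier less the hydrogen member's, changes from +1.9 kcal/mol to +1.7 kcal/mol, by 0.2 kcal/mol.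

Among 150 counted pairs that 119 reactions of the class form, a single barrier moves by a median of 0.3 kcal/mol, the gap of a pair by a median of 0.4 kcal/mol, signs left aside; eight of ten gaps stay within 0.7 kcal/mol; 62 of the pairs have a gap that is called at M06-2X/def2-TZVP: at ωB97M-V/def2-TZVP the order is kept in 49 of these, turned round in none and too close to call in 13; this pair is among those counted.

Should a further pair of this class come up, the gap at ωB97M-V/def2-TZVP is usually found within 0.7 kcal/mol of the gap at M06-2X/def2-TZVP; a barrier by itself moves by 0.3 kcal/mol in the median, no further than a gap (0.4 kcal/mol); these numbers are on the change of level alone, not on how true either level is.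

This pair's own move of the gap, 0.2 kcal/mol, lies within the 0.7 kcal/mol that covers eight cases of ten; the order of the two holds, with the hydrogen member the lower at M06-2X/def2-TZVP as at ωB97M-V/def2-TZVP.

How often such an estimate holds was counted on some computed cases of the class; for further cases it may hold less often.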